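`[CH2:5]=[N+:9]=[N-:3].CC(C)[C:1]#[CH:4]>>CC(C)[C:1]1=[CH:4][N:3]=[N:9][CH2:5]1`

`[CH2:5]=[N+:9]=[N-:3].COc1ccc([C:1]#[CH:4])cc1>>COc1ccc([C:1]2=[CH:4][N:3]=[N:9][CH2:5]2)cc1`

The pair shown is made of two reactions of a single class: from left to right as drawn, a 1,3-dipolar cycloaddition of a diazo compound to an alkyne each time.

The single change between the two reactions lies in the group on C1: the isopropyl member carries an isopropyl group there, the 4-methoxyphenyl member a 4-methoxyphenyl group. On the left-hand side of each reaction stand two separate molecules: the diazo compound, a chain of C5, N9 and N3 with a positive formal charge on N9 and a negative one on N3, and an alkyne, whose triple bond joins C1 to C4. On the right-hand side stands one molecule, with a ring of five atoms running C1, C4, N3, N9, C5 and back to C1. For both members, the right-hand side has two bonds that the left-hand side lacks: C5-C1 forms and N3-C4 forms. C5-N9 drops to a single bond. C1-C4, a triple bond on the left-hand side, is a double bond on the right-hand side, and the formal charges on N9 and N3 are gone. Each side has the changed group bonded directly to C1, an atom whose bonds change. In the 4-methoxyphenyl member, the methoxy group lies further off, on the benzene ring, at the position opposite the carbon bonded to C1.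

The four numbers rest on the structures optimised in the gas phase; one definition serves both members: right-hand side less left-hand side, taken between the separate, relaxed molecules of the two sides; the level B3LYP-D3(BJ)/def2-SVP and electronic energy are common to the four reaction energies; which member has the lower, that is the more negative, reaction energy is said only for differences above 1.0 kcal/mol. In the gas phase, -54.2 kcal/mol is computed as the reaction energy of the isopropyl member, -55.4 kcal/mol as that of the 4-methoxyphenyl member, so that the 4-methoxyphenyl member lies 1.2 kcal/mol lower. The isopropyl member's reaction energy in a conductor-like polarizable continuum model of toluene amounts to -55.3 kcal/mol, the 4-methoxyphenyl member's to -56.6 kcal/mol: the 4-methoxyphenyl member is lower in reaction energy by 1.3 kcal/mol. Run the 4-methoxyphenyl member's reaction forwards and the isopropyl member's backwards, on paper: the energy of that exchange is the 4-methoxyphenyl member's reaction energy less the isopropyl member's. From the gas phase to the conductor-like model of toluene, -1.1 kcal/mol is the shift of the isopropyl member's reaction energy and -1.2 kcal/mol that of the 4-methoxyphenyl member's: the difference goes from -1.2 kcal/mol to -1.3 kcal/mol, a change of 0.1 kcal/mol. Within the class (329 counted pairs from 315 reactions), signs aside, the median is 0.5 kcal/mol for a reaction energy's shift and 0.3 kcal/mol for a difference's change, and 0.8 kcal/mol bounds the change in eight pairs out of ten; ranking is possible in the gas phase for 261 pairs: in the conductor-like model of toluene the ranking comes out the same in 241, opposite in none, too close to call in 20; that count includes this pair. In the case of one more pair from this class, no correction is applied: the difference in the gas phase is taken over in the conductor-like model of toluene, and eight times out of ten that misses by 0.8 kcal/mol or less; the lower member stays the lower in 241 of 261 pairs that can be ranked; for a single reaction energy the median shift is 0.5 kcal/mol, above the difference's 0.3 kcal/mol yet under two times that; the counts compare one setting with the other and give no verdict on the continuum model. Held against that rule, this pair's difference changes by 0.1 kcal/mol, within the rule's 0.8 kcal/mol; and the 4-methoxyphenyl member keeps the lower reaction energy from the gas phase to the conductor-like model of toluene.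

How often such an estimate holds was counted on some computed cases of the class; for further cases it may hold less often.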